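Look at the drawn structures on the board: `c12ccn(c2cc(/[CH:5]=[CH:1]/C(=O)c2ccc(c3c2OC(C)(C=C3)C)OC)cc1)C.[CH:3]1C[CH:8]=[CH:9][CH:7]=1>>[C@@H:8]12[CH:9]=[CH:7][C@H:3](C2)[C@H:1](C(=O)c2ccc(c3C=CC(C)(Oc32)C)OC)[C@H:5]1c1ccc2c(n(C)cc2)c1`. The drawing shows a Diels-Alder reaction.

Now read the drawing with me. In the substrate, C1 and C5 are the two carbons of the alkene. C1 carries the ketone carbonyl, and C5 carries the bicyclic ring with the methylated nitrogen. In the cyclopentadiene, C8 and C3 are the two ends of the diene, joined through the methylene carbon, while C9 and C7 are its inner carbons. What must change between the two sides? C5-C8 forms and C1-C3 forms. C1-C5 becomes single, C8-C9 and C7-C3 drop to single bonds, and C9-C7 turns into a double bond.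

What would you reason from these drawings? Listen to a forecaster. The forecaster saw the structures, the changing bonds, the method and the questions, but no number. The forecaster reasoned that the ketone would withdraw electron density and make C5 the electrophilic site. It thought that a simple enone would give a clearly asynchronous transition state. The forecaster argued that the indole ring on C5 would donate into the enone and lower that electrophilicity. It reasoned that the methoxy group and the ring oxygen would weaken the ketone as an acceptor. The forecaster judged C1 the less hindered carbon, and it reasoned that this would bring the two lengths closer. The forecaster expected C5-C8 to be the shorter bond and put a length on each.

And the barrier? The forecaster thought that the cyclopentadiene would be a very reactive partner. It expected the lost conjugation at C5 and the weaker acceptor to raise the barrier above that of a simple enone. The forecaster assumed that attractive dispersion between the large aromatic groups and the diene would offset part of that increase. The forecaster judged the balance of these effects and named one value.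

Now you can open the calculation. OrbMol v2 (a neural network potential) yielded both geometries and energies. The potential imitates ωB97M-V with def2-TZVPD. Geometries and energies both carry a correction from a small network taught on similar steps at the potential's target DFT level. Barriers count from the separated molecules, in gas-phase electronic energy.

Compare the two sides of the drawn equation and you have an energy of reaction of -27.4 kcal/mol between the isolated, relaxed molecules of both sides. How high is the climb? The calculation arrives at an activation barrier of 12.7 kcal/mol. The blind guess of 13.0 kcal/mol for the barrier came out 0.3 kcal/mol too high. The barrier belongs to one initial conformer.

Next, look inside the transition state. GFN2-xTB gave both the charges and the Wiberg bond orders. Which way has charge gone between the two molecules? The substrate has taken up electron density at the saddle point, and the cyclopentadiene has given up electron density at the transition state. What about the two new bonds? Here you find C5-C8 with a bond order of 0.34 in the transition structure and C1-C3 with a bond order of 0.28. The alkene of the substrate shows C1-C5 with a bond order of 1.41. Around the diene you read C8-C9 with a bond order of 1.44, C9-C7 with a bond order of 1.40 and C7-C3 with a bond order of 1.48.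

What remains are the distances. For scale, the product has C5-C8 of length 1.57 Å at the product end and a C1-C3 distance of 1.58 Å in the path's last minimum. Turn back to the saddle point, and the computed structure shows C5-C8 at 2.15 Å at the saddle. The guess of 2.15 Å for C5-C8 came out right to the printed digit. Now set the second new bond beside it: C1-C3 in the transition structure, 2.27 Å, is longer than C5-C8, 2.15 Å. The blind forecast of 2.38 Å for C1-C3 at the saddle lay 0.11 Å too long. The carbonyl group on the alkene lies away from the diene (exo), and the other approach is not told here.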